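Let us put up what the forecaster could see, and what not. It had the two reactants, `N[O:4][CH3:1]` and `C/[CH:5]=[CH:3]\C`, the product `C[CH:5]([C@@H:3](C)[O:4]N)[CH3:1]`, the list of bonds that change, and the level and medium. It had no number from the calculation.

We read the structures ourselves. In the reactant C1 is a methyl carbon bonded to O4, and O4 carries an amino group. C3 and C5 are the two carbons of the double bond, each with a methyl group. In the product C1 is bonded to C5 and O4 is bonded to C3. So C1-C5 forms, O4-C3 forms, and C1-O4 breaks. The drawn double bond C3-C5 drops to a single bond. The four reacting atoms make a ring of four at the saddle point.

Now the forecaster's reasoning. The forecaster pictured a single bond adding over a double bond within one four-membered array. It reasoned that the orbital phases of the breaking bond and the double bond would not suit such an array, so the transition state should look like a set of stretched, partly broken bonds. The barrier was expected to be very high on those grounds. The forecaster thought the amino group on oxygen could soften the barrier somewhat, and it thought the methyl groups on the alkene would help the methyl transfer. The forecaster assumed a release of energy overall, which it thought would pull the transition state toward the reactant side. The forecaster argued that the geometric demand of the four-membered array should keep the forming and breaking bonds long and about equally developed. It therefore expected the same length for the breaking C1-O4 and the forming O4-C3, and it guessed a central transition state.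

We turn to the geometry at the saddle point. The calculation gives C1-C5 at 2.34 Å and O4-C3 at 1.95 Å and C1-O4 at 2.09 Å at the transition state. On the two bonds to oxygen: O4-C3 at the transition state, 1.95 Å, is shorter than C1-O4, 2.09 Å.

To ask how much bonding stands behind these distances we need a convention: the charges are IAO charges and the bond orders are of Wiberg's kind, in the IAO basis, at B3LYP-D3(BJ)/def2-SVP on the data set's geometries. The calculation gives a C1-C5 bond order of 0.43 at the transition state, an O4-C3 bond order of 0.40 and a C1-O4 bond order of 0.43. The alkene bond shows a C3-C5 bond order of 1.43. As shares of each bond's change: C1-C5 has made 42% of its change in bond order, and O4-C3 has made 42% of its change in bond order. For the breaking bond, C1-O4 has made 56% of its change in bond order. Over all of them, the three forming and breaking bonds have made 47% of their change in bond order on average. The charges there are a charge of -0.32 e on C1 and a charge of -0.35 e on O4.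

Next we ask how high this four-membered ring stands. For what comes now, energies are given in electronic energy at B3LYP-D3/TZVP in the gas phase, unless something else is named, and a barrier is counted from the separate reactants, each as the data set optimised it on its own. Bond orders and charges are ours, at B3LYP-D3(BJ)/def2-SVP on the geometries of the RGD1 data set; the energies are that set's own, at B3LYP-D3/TZVP; the set assigned the saddle point to this reaction with a trained classifier, and it reports no path followed from it at a DFT level. The calculation gives a barrier of 65.4 kcal/mol in electronic energy at B3LYP-D3/TZVP in the gas phase (above the separate reactants, each as the data set optimised it on its own). Between the two sides it gives a -25.2 kcal/mol reaction energy in electronic energy at B3LYP-D3/TZVP in the gas phase (between the molecules of the two sides, each as the data set optimised it on its own). For the way back it gives a reverse barrier of 90.6 kcal/mol in electronic energy at B3LYP-D3/TZVP in the gas phase (above the product as the data set optimised it on its own).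

Now we go item by item. On the barrier: the blind forecast of 65.0 kcal/mol for the barrier in electronic energy at B3LYP-D3/TZVP in the gas phase (above the separate reactants, each as the data set optimised it on its own) was 0.4 kcal/mol too low, which counts as a hit. On the forming bond to oxygen: the blind forecast of 2.05 Å for O4-C3 at the transition state was 0.10 Å too long, which counts as a hit. On the breaking bond: the forecast of 2.05 Å for C1-O4 was 0.04 Å too short, which counts as a hit. On the position of the saddle point: the blind forecast that the transition state would be central holds: the saddle point is central. A second calculation, at the more reliable ωB97M-V/def2-TZVP//B3LYP-D3(BJ)/def2-SVP and with each molecule at its lowest located minimum, gives this step a forward barrier of 76.8 kcal/mol.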